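`C/[CH:2]=[CH:1]\N.N/[N:6]=[CH:9]\O`

Bonds to make: C2-C9 and C1-N6; bonds to take down in bond order: C1-C2 and C9-N6; the reaction as drawn: `C/[CH:2]=[CH:1]\N.N/[N:6]=[CH:9]\O>>C[CH:2]1[CH:9](O)[N:6](N)[CH:1]1N`. The steps of one class all share one pattern of changing bonds between the same elements; in this step a carbon-carbon bond forms, a carbon-nitrogen bond forms, a carbon-carbon double bond becomes a single bond and a carbon-nitrogen double bond becomes a single bond; the members are steps that start from two molecules, taken from a public data set and computed anew. For the class it counts which bonds change and which of them share an atom, nothing else in the molecules; no member has more than 10 non-hydrogen atoms.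

One molecule is `C/[CH:2]=[CH:1]\N`, an open chain of four heavy atoms: a methyl group on C2, an amino group on C1, one hydrogen on each of these two carbons, and C1-C2 as the carbon-carbon double bond. The other is `N/[N:6]=[CH:9]\O`, also four heavy atoms: C9 carries a hydroxyl group and one hydrogen, N6 carries an amino group, and C9-N6 is the carbon-nitrogen double bond. C2-C9 forms between the methyl-bearing carbon and the hydroxyl-bearing carbon. C1-N6 forms between the amino-bearing carbon and the nitrogen that carries the other amino group. C1-C2 drops to a single bond, and C9-N6 drops to a single bond. The product, `C[CH:2]1[CH:9](O)[N:6](N)[CH:1]1N`, holds all eight heavy atoms of the two molecules. New in it is a ring of four atoms, three carbons and one nitrogen, in which each carbon keeps one hydrogen: C1 bears the amino group, C2 the methyl group and C9 the hydroxyl group, while N6 has three single bonds, one of them to its amino group outside the ring.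

The geometries come from B3LYP-D3(BJ)/def2-SVP; the barriers, electronic energies in the gas phase, count from the separated molecules. Between M06-2X/def2-TZVP and ωB97M-V/def2-TZVP this step's barrier moves by -0.7 kcal/mol: from 51.6 kcal/mol to 50.9 kcal/mol. The 85 steps of its class computed alike show -1.0 kcal/mol in the median for that change, eight of ten between -2.0 kcal/mol and -0.4 kcal/mol: this step lies inside that span. For a next step of this class computed alike, add the class's median to its barrier at M06-2X/def2-TZVP and allow 1.0 kcal/mol either way for the barrier at ωB97M-V/def2-TZVP: eight of ten or more of the counted steps lay inside. On this step itself the barrier at M06-2X/def2-TZVP lies 0.7 kcal/mol from the one at ωB97M-V/def2-TZVP; the median added brings it to 50.6 kcal/mol, 0.3 kcal/mol away: within the allowance. This step belongs to the 85 steps counted.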